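`C/[N:1]=[N+:6](\C)[N-:7]C(=O)C(F)(F)F.COC(=O)[CH:2]=[CH2:8]>>COC(=O)[C@H:2]1[N:1](C)[N:6](C)[N:7](C(=O)C(F)(F)F)[CH2:8]1`

`COC(=O)[N-:7]/[N+:6](C)=[N:1]/C.COC(=O)[CH:2]=[CH2:8]>>COC(=O)[N:7]1[N:6](C)[N:1](C)[C@H:2](C(=O)OC)[CH2:8]1`

Read from left to right, both reactions drawn here are of one class: each is a 1,3-dipolar cycloaddition of an azimine to an alkene.

Same in both: the alkene is methyl acrylate, with C2 carrying the ester group and C8 as the methylene end. Also the same is the three-nitrogen chain of the azimine, N1, N6, N7, with one methyl group on N1 and one on N6. N1-N6 is drawn as a double bond, N6 has the formal positive charge and N7 the formal negative charge.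

Two bonds form, N1-C2 and N7-C8, with the same labels in the trifluoroacetyl member and the methoxycarbonyl member. Nothing is drawn as breaking. N1-N6 drops to a single bond, and C2-C8 drops to a single bond.

The one change is the group on N7. In the trifluoroacetyl member N7 carries a carbonyl group whose carbon bears a trifluoromethyl group; in the methoxycarbonyl member that carbonyl carbon bears a methoxy group instead. So the changed group sits directly on a reacting atom, one that takes on a new bond, N7-C8.

Each product is a saturated five-membered ring running C2, N1, N6, N7, C8, with three nitrogens in a row and two carbons, and no formal charges remain. The methyl groups stay on N1 and N6, and the ester group stays on C2, a stereocentre as drawn. C8 is now a ring methylene, and N7 keeps its group: trifluoroacetyl in one product, methoxycarbonyl in the other.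

No lower barrier is named where the two lie within 1.0 kcal/mol; both levels use one set of geometries, optimised at B3LYP-D3(BJ)/def2-SVP; for either member a barrier is the height above the separated molecules; all barriers here are electronic energies in the gas phase. Each member's transition state is the exo one; the endo paths are not compared here.

For the trifluoroacetyl member the barrier at M06-2X/def2-TZVP is 7.8 kcal/mol, for the methoxycarbonyl member it is 5.5 kcal/mol: the two lie 2.3 kcal/mol apart, and the methoxycarbonyl member has the lower barrier.

At ωB97M-V/def2-TZVP the barrier is 6.5 kcal/mol for the trifluoroacetyl member and 5.0 kcal/mol for the methoxycarbonyl member, a gap of 1.5 kcal/mol with the methoxycarbonyl member as the lower.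

From M06-2X/def2-TZVP to ωB97M-V/def2-TZVP the trifluoroacetyl member's barrier moves by -1.3 kcal/mol and the methoxycarbonyl member's by -0.5 kcal/mol: the gap (the methoxycarbonyl member's barrier less the trifluoroacetyl member's) goes from -2.3 kcal/mol to -1.5 kcal/mol and so moves by 0.8 kcal/mol.

With 210 pairs of 168 reactions of this class counted, barriers move by 0.5 kcal/mol in the median, gaps by 0.2 kcal/mol, each taken without its sign; in eight of ten pairs the gap moves by 0.5 kcal/mol at most; of the 139 pairs whose gap is called at M06-2X/def2-TZVP, the order at ωB97M-V/def2-TZVP is the same in 128, the reverse in none and too close to call in 11; this pair is one of those counted.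

Turning to a further pair of the class, take the gap at M06-2X/def2-TZVP as the estimate of the gap at ωB97M-V/def2-TZVP, usually to within 0.5 kcal/mol; a barrier by itself moves by 0.5 kcal/mol in the median, at least twice as far as a gap (0.2 kcal/mol); what is counted is what the change of level does to a pair's gap, not the error of either level.

The gap of this pair moves by 0.8 kcal/mol, which lies beyond the 0.5 kcal/mol that covers eight cases of ten; the order of the two holds, with the methoxycarbonyl member the lower at M06-2X/def2-TZVP as at ωB97M-V/def2-TZVP.

How often such an estimate holds was counted on some computed cases of the class; for further cases it may hold less often.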